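The forecaster could see the structures, the bonds that change, the level and the medium; it could see no number of the calculation. The reaction as drawn is `C[Si:6](C)(C)[C:3](c1ccc(C#N)cc1)=[O:2]>>C[Si:6](C)(C)[O:2][C:3]c1ccc(C#N)cc1`. The step drawn here, read from left to right, is a 1,2-shift of silicon from carbon to oxygen in an acylsilane. On the left, Si6 carries three methyl groups and is bonded to C3, and C3 bears a double bond to O2 and a benzene ring with a cyano group para to it. On the right, Si6 is bonded to O2, and C3 has O2 and the ring as its neighbours. Si6-C3 breaks, Si6-O2 forms, and C3-O2 drops to a single bond.

The forecaster pictured Si6 bridging C3 and O2 on the way across. The forecaster reasoned that the carbene on the right should be less stable than the acylsilane on the left. The forecaster concluded that the transition state should resemble the product and lie late. A late saddle point would have Si6-C3 strongly stretched and Si6-O2 already short. For the barrier, the forecaster thought of the silicon-carbon bond and the silicon-oxygen bond as strong. Breaking the one should cost energy, and forming the other should pay for it in return. The bridging by silicon should help as well, and the cost of making the carbene should push the other way. The forecaster expected the cyano group to lower the barrier slightly. From this balance the forecaster inferred a definite height for the barrier.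

The optimised structures come next, beginning with the bond that breaks. The path starts from an Si6-C3 distance of 1.95 Å at the reactant end of the path, and the saddle point has an Si6-C3 distance of 2.05 Å at the transition state. The forecast of 2.35 Å for Si6-C3 was 0.30 Å too long. For the bond that forms, the product end has an Si6-O2 distance of 1.75 Å at the product end of the path, and the saddle point has an Si6-O2 distance of 1.89 Å at the transition state. The forecast of 1.86 Å for Si6-O2 was 0.03 Å too short, which counts as a hit.

By bond order is meant the Wiberg bond order in the IAO basis, by charge the IAO charge, at B3LYP-D3(BJ)/def2-SVP. The three reacting atoms can be read in turn. The reactant end has 1.03 e on Si6 at the reactant end of the path, and the saddle point has 1.23 e on Si6 at the transition state. For the carbon, the same two points give 0.11 e on C3 at the reactant end of the path and 0.01 e on C3 at the transition state. For the oxygen, the pair is -0.39 e on O2 at the reactant end of the path and -0.46 e on O2 at the transition state. The bonds themselves stand at a bond order of 0.40 for Si6-O2, a bond order of 0.48 for Si6-C3 and a bond order of 1.58 for C3-O2. Si6-O2 has made 58% of its change in bond order, and Si6-C3 has made 44% of its change in bond order. On average the two forming and breaking bonds stand at 51% of their change in bond order, with a synchronicity of 0.86 at the transition state. As to where the saddle point lies along the path, the blind forecast that the transition state would be late does not hold: this is a central transition state.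

The path has a single stage. Energies enter here. The level is ωB97M-V/def2-TZVP//B3LYP-D3(BJ)/def2-SVP in the gas phase and the energies are given in electronic energy, unless something else is named; a barrier is counted from the minimum at the reactant end of the path. Between the two ends the calculation arrives at a reaction energy in electronic energy between the minima at the two ends of the path at ωB97M-V/def2-TZVP//B3LYP-D3(BJ)/def2-SVP in the gas phase that comes to 21.7 kcal/mol. Continuum models of two solvents come next. Going from the gas phase to a conductor-like polarizable continuum model of acetonitrile at B3LYP-D3(BJ)/def2-SVP, in electronic energy, raises the barrier, counted from the reactant at its lowest located minimum, by 1.9 kcal/mol. Going from the gas phase to the SMD (solvation model based on density) continuum model of acetonitrile at B3LYP-D3(BJ)/def2-SVP, in electronic energy, raises the barrier, counted from the reactant at its lowest located minimum, by 1.4 kcal/mol. Going from the gas phase to the SMD (solvation model based on density) continuum model of toluene at B3LYP-D3(BJ)/def2-SVP, in electronic energy, moves the barrier, counted from the reactant at its lowest located minimum, by 0.6 kcal/mol, which counts as about the same. Five levels then speak to the height of the saddle point itself. The barrier in electronic energy above the minimum at the reactant end of the path in the gas phase, always with the saddle point and the minima on both sides as optimised at B3LYP-D3(BJ)/def2-SVP, comes to 36.0 kcal/mol at B3LYP-D3(BJ)/def2-SVP, 32.1 kcal/mol at B3LYP/6-31G(d), 32.7 kcal/mol at B3LYP-D3(BJ)/def2-TZVP, 36.0 kcal/mol at ωB97X-D/6-311+G(d,p) and 29.3 kcal/mol at ωB97M-V/def2-TZVP. The blind forecast of 29.0 kcal/mol for the barrier in electronic energy above the minimum at the reactant end of the path at ωB97M-V/def2-TZVP//B3LYP-D3(BJ)/def2-SVP in the gas phase was 0.3 kcal/mol too low, which counts as a hit.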